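Methoxy member: `CO/[CH:7]=[CH:8]\[CH:6]=[CH2:3].C[C:5]#[C:2]C#N>>CO[C@H:7]1[CH:8]=[CH:6][CH2:3][C:2](C#N)=[C:5]1C`

Cyano member: `N#C/[CH:7]=[CH:8]\[CH:6]=[CH2:3].C[C:5]#[C:2]C#N>>C[C:5]1=[C:2](C#N)[CH2:3][CH:6]=[CH:8][C@@H:7]1C#N`

As drawn, from left to right, either reaction is a Diels-Alder reaction with an alkyne as the dienophile.

Same in both: the alkyne, with the triple bond C2-C5, a cyano group on C2 and a methyl group on C5. Same too: the carbon skeleton of the diene, the four-carbon chain C7, C8, C6, C3, with double bonds at C8-C7 and C3-C6 and an unsubstituted methylene end at C3. Two bonds form in each reaction, C3-C2 and C7-C5, and no bond is drawn as breaking. C6-C8 rises to a double bond. C3-C6 and C8-C7 each drop to a single bond. C2-C5 drops to a double bond. The one group that changes sits directly on C7, the diene end that forms C7-C5, an atom that gains a bond. The methoxy member has a methoxy group there, attached through its oxygen; the cyano member has a cyano group, attached through its carbon. Each product is a six-membered carbon ring running C7, C8, C6, C3, C2, C5. In it, C3 is a ring methylene, and C7 is a stereocentre holding one hydrogen and the changed group.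

The numbers compared are electronic energies in the gas phase; the energies at both levels rest on the geometries optimised at B3LYP-D3(BJ)/def2-SVP; which barrier is the lower is said only for gaps over 1.0 kcal/mol; a barrier means, for both members, the height above the separated molecules.

The methoxy member's barrier stands at 20.1 kcal/mol and the cyano member's at 21.9 kcal/mol at B3LYP-D3(BJ)/def2-SVP, a gap of 1.8 kcal/mol with the methoxy member as the lower.

For the methoxy member the barrier at B3LYP-D3(BJ)/def2-TZVP is 22.8 kcal/mol, for the cyano member it is 24.2 kcal/mol, a gap of 1.4 kcal/mol with the methoxy member as the lower.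

With the change of level the methoxy member's barrier moves by +2.7 kcal/mol and the cyano member's by +2.3 kcal/mol; with its sign, as the cyano member's barrier less the methoxy member's, the gap reads +1.8 kcal/mol and then +1.4 kcal/mol: a move of 0.4 kcal/mol.

Among 215 counted pairs that 239 reactions of the class form, by size, the median move is 2.5 kcal/mol for a barrier and 0.2 kcal/mol for a gap, and eight gaps of ten move by 0.5 kcal/mol or less; where the gap is called at B3LYP-D3(BJ)/def2-SVP, in 138 pairs, the order holds at B3LYP-D3(BJ)/def2-TZVP in 124, turns in none and is too close to call in 14; this pair is among those counted.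

As for a further pair of this class, the gap at B3LYP-D3(BJ)/def2-SVP stands for the gap at B3LYP-D3(BJ)/def2-TZVP, give or take 0.5 kcal/mol in eight cases of ten; a barrier by itself moves by 2.5 kcal/mol in the median, at least twice as far as a gap (0.2 kcal/mol); the 0.5 kcal/mol comes from the spread of the gaps' moves and says nothing of the error of either level.

Worked on this pair: a move of 0.4 kcal/mol, within the allowance of 0.5 kcal/mol; the methoxy member has the lower barrier at B3LYP-D3(BJ)/def2-SVP and at B3LYP-D3(BJ)/def2-TZVP alike: the order holds.

How often such an estimate holds was counted on some computed cases of the class; for further cases it may hold less often.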